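Which groups sit on or next to the reacting atoms? The reaction, drawn for the methoxycarbonyl member, is `COC(=O)[C:8]1=[CH:1]C[CH:5]=[CH:6]1.C1COC([CH:7]=[O:2])O1>>COC(=O)[C:8]1=[CH:6][C@H:5]2C[C@@H:1]1[C@H:7](C1OCCO1)[O:2]2`. The ring `COC(=O)[C:8]1=[CH:1]C[CH:5]=[CH:6]1` carries its methoxycarbonyl group on C8. The methyl member starts from `C[C:8]1=[CH:1]C[CH:5]=[CH:6]1`, with a methyl group on that same carbon, and the aldehyde `[O:2]=[CH:7]C1OCCO1` is common to both. Two bonds form: C1-C7 and C5-O2. C8 gains no new bond. It stands next to C1, one end of the new C1-C7 bond, and it is joined to C5 through C6. In the drawn product C8-C6 rises to a double bond. C1-C8 drops to a single bond, C6-C5 drops to a single bond and C7-O2 drops to a single bond.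

What might a group on C8 do to the barrier? The forecaster pictured the aldehyde as the partner that would take up electron density from the ring. It reasoned that the methyl group would donate weakly, raising the filled orbital of the ring and enlarging its share on C1. The forecaster expected that C1 would then attack C7 with greater ease. The ester group should do the opposite and pull density out of the ring, draining C1 in particular. The forecaster concluded that the methyl member would have the lower barrier. It also guessed a figure for the gap between the two members.

Here the level is ωB97M-V/def2-TZVP//B3LYP-D3(BJ)/def2-SVP in the gas phase, energies are told in electronic energy and a barrier is measured from the separated molecules, save where something else is named. On the order of the two members, the blind forecast that the methyl member would have the lower barrier holds: the barrier in electronic energy above the separated molecules at ωB97M-V/def2-TZVP//B3LYP-D3(BJ)/def2-SVP in the gas phase for the methyl member, 13.4 kcal/mol, is lower than that for the methoxycarbonyl member, 15.9 kcal/mol. For the size of the gap, the blind forecast of 4.0 kcal/mol for the gap by which the methyl member would lie below the other, both barriers taken in electronic energy above the separated molecules at ωB97M-V/def2-TZVP//B3LYP-D3(BJ)/def2-SVP in the gas phase, came out 1.5 kcal/mol too large, which counts as a hit. Stated as a plain difference, the barrier in electronic energy above the separated molecules at ωB97M-V/def2-TZVP//B3LYP-D3(BJ)/def2-SVP in the gas phase of the methoxycarbonyl member lies 2.5 kcal/mol above that of the methyl member.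

A difference in energy alone says nothing about the structures, so what has to be known next is how each bond stands at the saddle point. Each member's transition state is exo, with the reacting atoms in a ring of six atoms. Bond orders are Wiberg bond orders in the IAO basis and charges are IAO charges, at B3LYP-D3(BJ)/def2-SVP.

The group sits next to C1, so the question starts there: what happens to C1-C7? The two members are about the same in the C1-C7 distance, the charge on C5 and the charge on C7, all at the transition state. And the other new bond, C5-O2? C5-O2 at the transition state of the methoxycarbonyl member, 2.21 Å, is shorter than that bond at the transition state of the methyl member, 2.25 Å. How evenly do the two new bonds come along in each member? C1-C7 is further along than C5-O2 at the transition state of the methoxycarbonyl member, and at the transition state of the methyl member, C5-O2 is less advanced than C1-C7.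

What charge sits on C1, the neighbour of C8? The charge on C1 at the transition state of the methyl member, -0.14 e, is more negative than that at the transition state of the methoxycarbonyl member, -0.11 e. Turning to the oxygen of the aldehyde, the charge on O2 at the transition state of the methoxycarbonyl member, -0.49 e, is more positive than that at the transition state of the methyl member, -0.52 e.

Where on the path does the saddle point stand? The transition state is central in both members. And where does the step end? The reaction energy in electronic energy between the separate, relaxed molecules of the two sides at ωB97M-V/def2-TZVP//B3LYP-D3(BJ)/def2-SVP in the gas phase for the methyl member, -17.8 kcal/mol, and that for the methoxycarbonyl member, -17.3 kcal/mol, are about the same.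

How far does the gap hang on the level of theory? For the level that supplied the geometries, the barrier in electronic energy above the separated molecules at B3LYP-D3(BJ)/def2-SVP in the gas phase for the methoxycarbonyl member, 10.2 kcal/mol, is higher than that for the methyl member, 8.4 kcal/mol.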